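Two bonds have to be made and one broken in the reaction `C[C:1](N)=[O:3].C[C:8](=O)[CH:2](C)C>>C[C:1](N)([O:3][C:8](C)=O)[CH:2](C)C`: C2-C1 forms, C8-O3 forms and C2-C8 breaks. A carbon-carbon bond forms, a carbon-oxygen bond forms, a carbon-carbon bond breaks and a carbon-oxygen double bond becomes a single bond: this step and the other members of its class, steps that start from two molecules, taken from a public data set and computed anew, share this pattern of bonds. Of a structure only the changing bonds, and which of them have an atom in common, decide on membership; 10 non-hydrogen atoms is the largest member's size.

What are the two molecules? The first is acetamide: C1 carries a methyl group, an amino group and a double bond to O3. The second is methyl isopropyl ketone: C8 carries a methyl group, its carbonyl oxygen and C2, and C2 is the branching carbon of the isopropyl group, with one hydrogen and two methyl groups. Neither molecule bears a formal charge.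

Which atoms change partners? C2-C8 breaks, which parts the ketone into an acetyl group, built on C8, and an isopropyl group, built on C2. C2 is joined to the amide carbon by the new bond C2-C1. C8 is joined to the amide oxygen by the new bond C8-O3. C1-O3 drops to a single bond.

What shape do the reacting atoms take at the saddle point? There C1, O3, C8 and C2 form a ring of four atoms, in that order.

What is new in the product? C1 now bears four different groups through single bonds: methyl, amino, isopropyl and the oxygen O3. O3 bridges C1 and C8, and C8 now heads an ester group, with O3 and its carbonyl oxygen on the same carbon.

On geometries from B3LYP-D3(BJ)/def2-SVP throughout: electronic energies in the gas phase, with barriers from the separated molecules. 65.4 kcal/mol at B3LYP-D3(BJ)/def2-SVP, 71.9 kcal/mol at ωB97M-V/def2-TZVP: this step's barrier moves by +6.5 kcal/mol between the two. For that change the class's median is +3.8 kcal/mol over 73 steps computed alike; eight of ten lie between +2.1 kcal/mol and +5.8 kcal/mol; this step lies over the upper end of that span. For a next step computed alike expect the barrier at ωB97M-V/def2-TZVP within 2.0 kcal/mol of its barrier at B3LYP-D3(BJ)/def2-SVP plus the class's median: in the class itself that held for eight of ten or more of the steps. Left as it stands, this step's 65.4 kcal/mol at B3LYP-D3(BJ)/def2-SVP lies 6.5 kcal/mol from its barrier at ωB97M-V/def2-TZVP; once the median is added the distance is 2.7 kcal/mol (the sum: 69.2 kcal/mol): outside the allowance. This step is itself among the 73 steps counted.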